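`C=CC[N+:8](=[CH2:9])[O-:3].CC(=O)O[CH:6]=[CH2:5]`

The bonds to be made are C9-C6 and O3-C5, and the double bonds that have to give way are C9-N8 and C6-C5, in this reaction: `C=CC[N+:8](=[CH2:9])[O-:3].CC(=O)O[CH:6]=[CH2:5]>>C=CC[N:8]1[CH2:9][C@@H:6](OC(C)=O)[CH2:5][O:3]1`. As drawn, from left to right, this step is a 1,3-dipolar cycloaddition of a nitrone to an alkene.

One molecule is the nitrone: N8 carries the formal positive charge, O3 the formal negative charge, and C9 is a methylene end double-bonded to N8. The third substituent on N8 is an allyl group, whose terminal carbon-carbon double bond stands outside the labelled atoms. The other molecule is vinyl acetate: C6 carries one hydrogen and the acetate oxygen, and C5 is the unsubstituted methylene end of the double bond.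

Each end of the nitrone meets one end of the alkene. C9-C6 forms between the methylene carbon of the nitrone and the acetate-bearing carbon, and O3-C5 forms between the oxide oxygen and the terminal methylene. The C9-N8 double bond drops to a single bond, and the C6-C5 double bond drops to a single bond. N8-O3 is drawn as a single bond on both sides of the arrow.

The product holds a saturated five-membered ring of N8, C9, C6, C5 and O3. Both formal charges are gone. N8 keeps the allyl group, whose double bond is untouched, and C6 keeps the acetate group and is now a stereocentre, with the configuration as drawn.

Gas phase, electronic energies, barriers from the separated molecules; the geometries come from B3LYP-D3(BJ)/def2-SVP. 6.6 kcal/mol at B3LYP-D3(BJ)/def2-SVP, 11.7 kcal/mol at B3LYP-D3(BJ)/def2-TZVP: this step's barrier moves by +5.1 kcal/mol between the two. Its class, 299 steps computed alike, has a median of +5.5 kcal/mol for that change, with eight of ten from +4.3 kcal/mol to +6.6 kcal/mol: this step lies inside that span. In eight of ten or more of these steps the class's median, added to the barrier at B3LYP-D3(BJ)/def2-SVP, gave the barrier at B3LYP-D3(BJ)/def2-TZVP to within 1.2 kcal/mol: on a next step of the class computed alike allow for that much. For this step the sum is 12.1 kcal/mol and the barrier at B3LYP-D3(BJ)/def2-TZVP 11.7 kcal/mol: 0.4 kcal/mol apart, within the allowance.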